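`C[C-:1]=[N+:3]=[N:2][C:9]1(O)[N:8]=[CH:4]1`

A: Begin with the ring of five atoms in which the bonds change: C1, N3, N2, C9 and N8. In the reactant `C[C-:1]=[N+:3]=[N:2][C:9]1(O)[N:8]=[CH:4]1` four of them already stand in a chain, C1 to N3 to N2 to C9, and N8 hangs on C9 as a member of the three-membered ring that C9, N8 and C4 make up.

B: And the product?

A: It is `C[c:1]1[n:8][cH:4][c:9](O)[n:2][n:3]1`, a six-membered ring. C1-N8 forms and C9-N8 breaks. C4 stays bonded to both C9 and N8, so once N8 has let go of C9 the small ring is gone and C4 is a member of the six-membered ring, between N8 and C9.

B: C1 carries the formal negative charge and the methyl group, N3 the positive charge, and C9 the hydroxyl group. That is what the drawing tells. What is open?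

A: Three things. Where on the path does the top of the energy lie? How do C1-N8 and C9-N8 stand there? And do the two change at once or one after the other?

B: State the conventions, then walk.

A: For the energies, the level is B3LYP-D3(BJ)/def2-SVP in the gas phase and the energies are given in electronic energy, unless something else is named; a barrier is counted from the minimum at the reactant end of the path. For the bonds, by bond order is meant the Wiberg bond order in the IAO basis.

B: Then to the region of the top. Look at the gap from C1 to N8 and at the bond of the small ring from C9 to N8.

A: The calculation finds that at 25% of the stretch of the path in which the bonds change the electronic energy at B3LYP-D3(BJ)/def2-SVP in the gas phase is 14.2 kcal/mol above the minimum at the reactant end of the path, with C1-N8 at 1.99 Å (bond order 0.37), C9-N8 at 1.56 Å (0.80).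

B: And the saddle point itself, where is it?

A: Close by: the transition state lies at 27% of the stretch of the path in which the bonds change.

B: How high is the climb, then?

A: The calculation gives a barrier of 14.2 kcal/mol in electronic energy above the minimum at the reactant end of the path at B3LYP-D3(BJ)/def2-SVP in the gas phase. With the second functional on the same geometry it gives a barrier of 13.0 kcal/mol in electronic energy above the minimum at the reactant end of the path at ωB97M-V/def2-TZVP//B3LYP-D3(BJ)/def2-SVP in the gas phase.

B: Now go on to the product end of the stretch. The same two contacts are to be looked at again, and the energy with them.

A: There the calculation finds that at 96% of the stretch of the path in which the bonds change the electronic energy at B3LYP-D3(BJ)/def2-SVP in the gas phase is -34.9 kcal/mol above the minimum at the reactant end of the path, with C1-N8 at 1.33 Å (bond order 1.41), C9-N8 at 1.99 Å (0.20).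

B: That leaves the third question, the sequence of the two bonds. Two points alone are a thin basis for it. Is there a statement taken over the whole path?

A: There is, from the bond orders followed along the whole path: along the path C1-N8 changes before C9-N8.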